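Look at the two molecules before anything else. The diene `Cl[C:1]([CH:4]=[CH2:6])=[CH2:5]` carries a chlorine on C1, an inner carbon of its four-carbon chain; C5 and C6 are its two methylene ends, and C4 bears only a hydrogen. The alkene `O=C[CH:7]=[CH2:2]` has a formyl group on C7, while C2 is an unsubstituted methylene end.

Which bonds have to change to reach `O=C[C@H:7]1[CH2:6][CH:4]=[C:1](Cl)[CH2:5][CH2:2]1`? C6-C7 forms and C5-C2 forms, so the drawn product holds a six-membered ring. C4-C1 rises to a double bond. C6-C4 drops to a single bond, C1-C5 drops to a single bond, and C7-C2 drops to a single bond. Where does that leave the substituents? The formyl group stands on a ring carbon next to C6, and the chlorine stands on the ring's remaining double bond.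

At the saddle point the reacting atoms form a ring of six atoms, with the diene s-cis and the approach exo. That saddle point, and the minima on both sides of it, were optimised at B3LYP-D3(BJ)/def2-SVP in the gas phase; each other level you are about to meet is a single point on those geometries.

Now the questions for today. How high is the barrier, and how much does the answer depend on the level you quote? To talk about energies you need a convention: energies are given in electronic energy at B3LYP-D3(BJ)/def2-SVP in the gas phase, unless something else is named, and a barrier is counted from the separated molecules.

Take the shifts before the barriers, one level after another. Keep the name of the method and swap the basis set: set against B3LYP-D3(BJ)/def2-SVP, B3LYP-D3(BJ)/6-31G(d)//B3LYP-D3(BJ)/def2-SVP moves the barrier, counted from the separated molecules, by 0.8 kcal/mol, which counts as about the same, both in electronic energy in the gas phase. What about the next level? There, set against B3LYP-D3(BJ)/def2-SVP, PBE0-D3(BJ)/def2-TZVP//B3LYP-D3(BJ)/def2-SVP moves the barrier, counted from the separated molecules, by 0.4 kcal/mol, which counts as about the same, both in electronic energy in the gas phase. And the last one? Here, set against B3LYP-D3(BJ)/def2-SVP, ωB97X-D/6-311+G(d,p)//B3LYP-D3(BJ)/def2-SVP raises the barrier, counted from the separated molecules, by 5.7 kcal/mol, both in electronic energy in the gas phase.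

With the shifts in your notes, you can write down the barriers themselves in that order: with the saddle point and the minima on both sides kept as optimised at B3LYP-D3(BJ)/def2-SVP, the barrier in electronic energy above the separated molecules in the gas phase comes to 9.8 kcal/mol at B3LYP-D3(BJ)/def2-SVP, 8.9 kcal/mol at B3LYP-D3(BJ)/6-31G(d), 10.2 kcal/mol at PBE0-D3(BJ)/def2-TZVP and 15.5 kcal/mol at ωB97X-D/6-311+G(d,p).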